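Which groups sit on or next to the reacting atoms of `C[C:6]1=[CH:3][C@@H:2]2[C:8](=O)[O:11][C@H:9]1[CH:10]=[C:5]2c1ncco1>>C[c:6]1[cH:3][cH:2][c:5](-c2ncco2)[cH:10][cH:9]1.O=[C:8]=[O:11]`?

As drawn, from left to right, this step is a retro-Diels-Alder loss of carbon dioxide from the bicyclic adduct of a 2-pyrone and an alkyne.

The two bonds that break end at C2 and C9, the bridgehead carbons of `C[C:6]1=[CH:3][C@@H:2]2[C:8](=O)[O:11][C@H:9]1[CH:10]=[C:5]2c1ncco1`, and each of these carbons bears one hydrogen. C2 is bonded to C8, C3 and C5; C9 is bonded to O11, C6 and C10. C8 carries a carbonyl oxygen and is bonded to O11. Next to C2 stands C5, which bears an oxazole ring through the ring carbon between that ring's nitrogen and oxygen. Next to C9 stands C6, which bears a methyl group. C3 and C10 each bear one hydrogen.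

How is the reactant built as a whole? Three bridges join C2 and C9: C3 and C6, double-bonded to each other; C5 and C10, also double-bonded to each other; and C8 with O11. The all-carbon ring of this molecule has six members.

What stands on the product side? There are two molecules. One is `C[c:6]1[cH:3][cH:2][c:5](-c2ncco2)[cH:10][cH:9]1`, a benzene ring with the methyl group on C6 and the oxazole ring on C5, these two carbons facing each other across the ring. The other is `O=[C:8]=[O:11]`, built from C8, O11 and the carbonyl oxygen.

Which bonds are gone, and which change? C2-C8 breaks and C9-O11 breaks. O11-C8 rises to a double bond. C2-C3, C2-C5, C6-C9 and C9-C10, single in the reactant, gain double-bond character in the benzene ring. C3-C6 and C5-C10, double in the reactant, are bonds of that same ring in the product.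

Both levels are run on one set of geometries, from B3LYP-D3(BJ)/def2-SVP; electronic energies in the gas phase are used throughout; each reaction energy is taken between the separate, relaxed molecules of the two sides. At B3LYP/def2-SVP this step's reaction energy is -51.4 kcal/mol; at B3LYP-D3(BJ)/def2-SVP it is -45.9 kcal/mol: a shift of +5.5 kcal/mol. Over 367 counted steps of this class, the shift has its median at +5.7 kcal/mol; +5.4 kcal/mol to +6.4 kcal/mol holds eight of ten; among those counted, this step lies inside that span. For a further step of this class, the estimate of the reaction energy at B3LYP-D3(BJ)/def2-SVP is the value at B3LYP/def2-SVP plus 5.7 kcal/mol, with a margin of 0.7 kcal/mol, as far as that span reaches from the median; the margin is on the shift between the two levels alone, not on how accurate either level is. On this step: -51.4 kcal/mol plus 5.7 kcal/mol gives -45.7 kcal/mol; at B3LYP-D3(BJ)/def2-SVP the calculation gives -45.9 kcal/mol, a gap of 0.2 kcal/mol, inside the margin.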